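Let us start with what is on the board: `CO[c:8]1[cH:3][cH:1]o[cH:5]1.FC(F)[CH:4]=[O:9]>>CO[C:8]1=[CH:3][C@@H:1]2O[C@H:5]1[O:9][C@H:4]2C(F)F`. The furan `CO[c:8]1[cH:3][cH:1]o[cH:5]1` carries a methoxy group on C8, and C1 and C5 are the two ring carbons that flank the ring oxygen. The partner `[O:9]=[CH:4]C(F)F` is an aldehyde with a difluoromethyl group on its carbonyl carbon C4. Two bonds form, C1-C4 and C5-O9. In the second member we swap that group for a 3,5-difluorophenyl ring, giving `[O:9]=[CH:4]c1cc(F)cc(F)c1`, and the furan stays as it is. The varied group sits on C4, an atom that takes on a new bond in C1-C4.

What should the change do? The forecaster reasoned that the two fluorines next to the carbonyl would pull strongly on it and make C4 highly electrophilic. It expected the aryl ring to pass on only a weaker inductive activation. The forecaster argued that the ring would also lose its conjugation with the carbonyl as C4 turns tetrahedral. That loss should raise the barrier. On both counts the forecaster expected the difluoromethyl member to have the lower barrier, and it guessed the size of the gap.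

The setting, unless another is named: electronic energy, ωB97M-V/def2-TZVP//B3LYP-D3(BJ)/def2-SVP, the gas phase, with a barrier measured from the separated molecules. On the direction of the effect, the blind forecast that the difluoromethyl member would have the lower barrier holds: the barrier in electronic energy above the separated molecules at ωB97M-V/def2-TZVP//B3LYP-D3(BJ)/def2-SVP in the gas phase for the 3,5-difluorophenyl member, 23.5 kcal/mol, is higher than that for the difluoromethyl member, 17.3 kcal/mol. The blind forecast of 3.0 kcal/mol for the gap by which the difluoromethyl member would lie below the other, both barriers taken in electronic energy above the separated molecules at ωB97M-V/def2-TZVP//B3LYP-D3(BJ)/def2-SVP in the gas phase, came out 3.2 kcal/mol too small. Going from the difluoromethyl group to the 3,5-difluorophenyl group on C4, the barrier in electronic energy above the separated molecules at ωB97M-V/def2-TZVP//B3LYP-D3(BJ)/def2-SVP in the gas phase of the 3,5-difluorophenyl member lies 6.2 kcal/mol above that of the difluoromethyl member.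

Now we walk over to the two transition states and take the bonds one at a time. Bond orders are Wiberg bond orders in the IAO basis, at B3LYP-D3(BJ)/def2-SVP. The group hangs on C4, and we begin with C1-C4. For that bond the difluoromethyl member has a C1-C4 distance of 1.86 Å at the transition state of the difluoromethyl member, and the 3,5-difluorophenyl member has a C1-C4 distance of 1.89 Å at the transition state of the 3,5-difluorophenyl member. As to how far it has come, the share of its change in bond order that C1-C4 has made at the transition state of the difluoromethyl member, 62%, and that at the transition state of the 3,5-difluorophenyl member, 63%, are about the same.

Then we turn to C5-O9, the bond to the carbonyl oxygen. As a distance, C5-O9 at the transition state of the 3,5-difluorophenyl member, 1.96 Å, is shorter than that bond at the transition state of the difluoromethyl member, 2.07 Å. On the bond-order scale, the share of its change in bond order that C5-O9 has made at the transition state of the difluoromethyl member, 37%, is smaller than that at the transition state of the 3,5-difluorophenyl member, 45%. Staying with one saddle point and reading its two bonds against each other, at the transition state of the difluoromethyl member, C5-O9 is less advanced than C1-C4. Along the path as a whole, the transition state is central in both members.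

In the product `CO[C:8]1=[CH:3][C@@H:1]2O[C@H:5]1[O:9][C@H:4]2C(F)F`, C3-C8 rises to a double bond that still carries the methoxy group on C8, while C4-O9, C1-C3 and C5-C8 drop to single bonds. Where does the step end in energy? The reaction energy in electronic energy between the separate, relaxed molecules of the two sides at ωB97M-V/def2-TZVP//B3LYP-D3(BJ)/def2-SVP in the gas phase for the 3,5-difluorophenyl member, -2.8 kcal/mol, is higher than that for the difluoromethyl member, -11.2 kcal/mol.

And the C5-O9 distance at the transition state: does it go along with the barrier here?

In this pair the lower barrier in electronic energy above the separated molecules at ωB97M-V/def2-TZVP//B3LYP-D3(BJ)/def2-SVP in the gas phase goes with the longer C5-O9 distance at the transition state.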